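Two molecules start both paths: the ketene `O=[C:3]=[C:8](F)F` and the alkyne `C1CC1[C:2]#[CH:5]`. The ketene offers two carbons to a partner: C3, the carbonyl carbon, and C8, which carries both fluorine atoms. The alkyne also offers two: C5, which carries the hydrogen, and C2, which carries the cyclopropyl group. Each path joins the molecules into a four-membered ring, and the paths differ in how these four carbons pair up.

One path brings the unsubstituted carbon to the carbonyl carbon: `O=[C:3]=[C:8](F)F.C1CC1[C:2]#[CH:5]>>O=[C:3]1[C:8](F)(F)[C:2](C2CC2)=[CH:5]1`. Here C3-C5 forms and C8-C2 forms, and the carbon with the cyclopropyl group ends up bonded to the carbon with the fluorine atoms. The other path brings the substituted carbon to the carbonyl carbon: `O=[C:3]=[C:8](F)F.C1CC1[C:2]#[CH:5]>>O=[C:3]1[C:8](F)(F)[CH:5]=[C:2]1C1CC1`. Here C3-C2 forms and C8-C5 forms, and the carbon with the cyclopropyl group ends up bonded to the carbonyl carbon. On both paths C8-C3 drops to a single bond, and the triple bond of the alkyne ends as a double bond.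

The new bonds are followed here through their bond orders: the bond orders are of Wiberg's kind, in the IAO basis, at B3LYP-D3(BJ)/def2-SVP. How far has each new bond come at each transition state, how high is each barrier, and which path has the lower one?

Take the unsubstituted carbon to carbonyl carbon path. At its saddle point, C3-C5 has covered 32% of the way to its product bond order at the transition state of the unsubstituted carbon to carbonyl carbon path, and C8-C2 has covered 6% of the way to its product bond order. Read as a pair of bonds, C3-C5 is further along than C8-C2 at the transition state of the unsubstituted carbon to carbonyl carbon path.

Now the substituted carbon to carbonyl carbon path. At this saddle point, C3-C2 has covered 40% of the way to its product bond order at the transition state of the substituted carbon to carbonyl carbon path, and C8-C5 has covered 12% of the way to its product bond order. Read in the same way, at the transition state of the substituted carbon to carbonyl carbon path, C8-C5 is less advanced than C3-C2.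

How high are the two barriers? For all the energies that come next, here the level is ωB97M-V/def2-TZVP//B3LYP-D3(BJ)/def2-SVP in the gas phase, energies are told in electronic energy and a barrier is measured from the separated molecules, save where something else is named. Set side by side in the calculation, going from the unsubstituted carbon to carbonyl carbon path to the substituted carbon to carbonyl carbon path raises the barrier in electronic energy above the separated molecules at ωB97M-V/def2-TZVP//B3LYP-D3(BJ)/def2-SVP in the gas phase by 4.2 kcal/mol, from 4.3 kcal/mol to 8.5 kcal/mol. On the two barriers, the unsubstituted carbon to carbonyl carbon path is favoured over the substituted carbon to carbonyl carbon path, of the paths computed.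

How do the two saddle points differ in the bond making they have done? In the optimised structures, the mean share of their change in bond order that the two forming bonds have made at the transition state of the unsubstituted carbon to carbonyl carbon path, 19%, is smaller than that at the transition state of the substituted carbon to carbonyl carbon path, 26%.

And how evenly do the two new bonds move on each path? The synchronicity at the transition state of the unsubstituted carbon to carbonyl carbon path, 0.30, is smaller than that at the transition state of the substituted carbon to carbonyl carbon path, 0.46.

Where on the way to the ring do the saddle points stand? The transition state is early in both paths.

What of the two ring products, which differ in the place of the cyclopropyl group? The reaction energy in electronic energy between the separate, relaxed molecules of the two sides at ωB97M-V/def2-TZVP//B3LYP-D3(BJ)/def2-SVP in the gas phase on the unsubstituted carbon to carbonyl carbon path, -74.9 kcal/mol, and that on the substituted carbon to carbonyl carbon path, -74.0 kcal/mol, are about the same.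

One comparison remains, on the barriers from the method that gave the geometries: the barrier in electronic energy above the separated molecules at B3LYP-D3(BJ)/def2-SVP in the gas phase on the unsubstituted carbon to carbonyl carbon path, -0.3 kcal/mol, is lower than that on the substituted carbon to carbonyl carbon path, 4.1 kcal/mol.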